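Let me read the drawing: `N#CC[C:8]#[N+:5][S-:2].CO/[CH:1]=[CH:6]/C=O>>CO[C@@H:1]1[S:2][N:5]=[C:8](CC#N)[C@H:6]1C=O`. I take the left partner. It is a chain of three atoms: C8, N5, S2. C8 carries a cyanomethyl group and is drawn triple-bonded to N5. N5 stands in the middle with a formal positive charge. S2 is at the tip with a formal negative charge, and nothing else sits on it. The cyano group at the far end of the side chain is drawn unchanged on both sides, so I leave it alone.

Now the right partner. C1 and C6 are joined by a double bond. C1 carries a methoxy group and one hydrogen. C6 carries a formyl group and one hydrogen. The two ends of this double bond bear different groups, so the pairing matters. I read it off the right side of the arrow.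

The product holds a five-membered ring. I walk round it: C1, S2, N5, C8, C6, and back to C1. So S2 pairs with C1, and C8 pairs with C6. The methoxy group stays on C1, the formyl group stays on C6, and the cyanomethyl group stays on C8. N5 gets no new partner. It stands between S2 and C8 on both sides of the arrow. The right side carries no formal charges.

That gives me the bond list. Two bonds form: C8-C6 and S2-C1. C6-C1 drops to a single bond. C8-N5 is drawn triple on the left and double on the right.

As drawn, from left to right, this step is a 1,3-dipolar cycloaddition of a nitrile sulfide to an alkene.

Three things are open. How high is the barrier? Where does the transition state lie on the path? Do the bonds change in one stage or in several?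

I fix my terms, then I walk. The level is B3LYP-D3(BJ)/def2-SVP in the gas phase and the energies are given in electronic energy, unless something else is named; a barrier is counted from the complex of the two partners. By bond order is meant the Wiberg bond order in the IAO basis, by charge the IAO charge.

I start from the reactant end and watch two gaps: the one between C8 and C6, and the one between S2 and C1. I stop at a point on the climb and look at where those four atoms stand. At 25% of the stretch of the path in which the bonds change the electronic energy at B3LYP-D3(BJ)/def2-SVP in the gas phase is 10.0 kcal/mol above the complex of the two partners, with C8-C6 at 2.24 Å (bond order 0.23), S2-C1 at 2.84 Å (0.21).

Next I go to the top of the climb. The transition state comes at 30% of the stretch of the path in which the bonds change. Judged by how far the bond changes have come, the transition state is early. That settles the place, and I move to the height of that saddle point. The calculation puts it at a 10.2 kcal/mol barrier in electronic energy above the complex of the two partners at B3LYP-D3(BJ)/def2-SVP in the gas phase. Beside it stands a 12.5 kcal/mol barrier in electronic energy above the complex of the two partners at ωB97M-V/def2-TZVP//B3LYP-D3(BJ)/def2-SVP in the gas phase.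

Now the question of stages. I look at the whole stretch at once. Along the path the bonds change in one stage. Where does each new bond reach the middle of its change? C8-C6 is half changed at 40% of the stretch of the path in which the bonds change. S2-C1 is half changed at 50% of that stretch.

I walk on to the close of the stretch and read the same two gaps again. At 98% of the stretch of the path in which the bonds change the electronic energy at B3LYP-D3(BJ)/def2-SVP in the gas phase is 23.2 kcal/mol below the complex of the two partners, with C8-C6 at 1.53 Å (bond order 0.95), S2-C1 at 2.04 Å (0.84). At 98% of that stretch the path is not yet at its end: the energy there lies 4.8 kcal/mol above the minimum at the product end of the path. The step has a reaction energy in electronic energy between the minima at the two ends of the path at B3LYP-D3(BJ)/def2-SVP in the gas phase that comes to -28.0 kcal/mol. This step's reaction energy is better taken from ωB97M-V/def2-TZVP, which on the same geometries gives -39.7 kcal/mol.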